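`CC(C)(N[CH:6](C)C)[C:9](C)=[O:3]`

The bonds to be made and broken lie among C6, C9, O3 and H6 in the reaction `CC(C)(N[CH:6](C)C)[C:9](C)=[O:3]>>CC1(C)N[C:6](C)(C)[C:9]1(C)[OH:3]`. The steps of one class all share one pattern of changing bonds between the same elements; in this step a carbon-carbon bond forms, a hydrogen-oxygen bond forms, a carbon-hydrogen bond breaks and a carbon-oxygen double bond becomes a single bond; the members are steps that start from one molecule, taken from two public data sets and computed anew. Of a structure only the changing bonds, and which of them have an atom in common, decide on membership; 10 non-hydrogen atoms is the largest member's size. The reactant, `C[C:9](=[O:3])C(C)(C)N[CH:6](C)C`, is an open-chain amino ketone. Its carbonyl carbon C9 holds O3 by a double bond and also bears one methyl group and a quaternary carbon. That quaternary carbon carries two methyl groups and the nitrogen. The nitrogen bears one hydrogen and an isopropyl group, whose methine carbon is C6. C6 carries two methyl groups, the nitrogen and H6, its one hydrogen. In the chain of the reactant, two atoms, the quaternary carbon and the nitrogen, stand between C9 and C6. C6-H6 breaks at one end of this chain, and O3-H6 forms at the other end, on the carbonyl oxygen. C6-C9 forms between the two chain ends, and C9-O3 drops to a single bond. At the saddle point the reacting atoms C6, C9, O3 and H6 form a ring of four atoms. The product, `CC1(C)N[C:6](C)(C)[C:9]1(C)[OH:3]`, is an azetidine: its four-membered ring consists of three carbons and the nitrogen, and the new C6-C9 bond closes it. In this ring C9 bears a hydroxyl group, made up of O3 and the former H6, beside its methyl group. C6 now bears C9, the nitrogen and two methyl groups, and no hydrogen. The two barriers told here count from the minimum at the reactant end of the path; in this class one molecule passes through the saddle point; all at B3LYP-D3(BJ)/def2-SVP, geometries and harmonic frequencies too, as an ideal gas at 298.15 K and 1 atm. The Gibbs free energy of activation is the electronic barrier plus the changes in zero-point energy and thermal enthalpy, plus the entropy term, which is minus the temperature times the change in entropy. This step's barrier goes from 85.4 kcal/mol in electronic energy to 83.1 kcal/mol in free energy: by -2.3 kcal/mol. Among 96 steps of this class the correction runs from -3.3 kcal/mol to -1.1 kcal/mol in four cases of five, with -2.3 kcal/mol as its median; the step told here lies inside that range. For a further step of the class: its electronic barrier less 2.3 kcal/mol, margin 1.2 kcal/mol: enough in at least four of five counted steps. 85.4 kcal/mol less 2.3 kcal/mol leaves 83.1 kcal/mol; computed: 83.1 kcal/mol; the gap, 0.0 kcal/mol, lies inside the margin.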